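`COC(=O)C[N+:1](=[CH2:7])[O-:6].C[CH:4]=[CH2:5]`

On nitrogen N1 of `[CH2:7]=[N+:1]([O-:6])CC(=O)OC` sit three things: the oxygen O6 with its negative charge, the bare methylene end C7, and a carbon that leads on to a methyl ester. N1 itself carries the positive charge. The alkene `[CH2:5]=[CH:4]C` has a plain methylene end C5, and its other alkene carbon C4 bears one methyl group. The step as drawn is `COC(=O)C[N+:1](=[CH2:7])[O-:6].C[CH:4]=[CH2:5]>>COC(=O)C[N:1]1[CH2:7][CH2:5][C@H:4](C)[O:6]1`. As drawn, from left to right, this step is a 1,3-dipolar cycloaddition of a nitrone to an alkene.

C7-C5 forms and O6-C4 forms, and these two new bonds close a five-membered ring. C7-N1 and C5-C4 each drop to a single bond.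

Before any calculation, what should this cost? The forecaster pictured both new bonds forming at once. The forecaster thought the methyl group would push the barrier down only marginally. It reasoned that the ester group would pull a little density off the dipole and roughly cancel the small cost of a nonpolar partner. The forecaster concluded that the barrier should stay moderate. It argued that two strong single bonds and a neutral ring should replace a carbon-carbon pi bond and a polarized carbon-nitrogen pi bond, so the step should release a great deal of energy. It expected the new ring and the lost stabilization of the nitrone to give part of that back.

Now for the calculated climb. Unless something else is named, barriers are counted from the separated molecules and given in electronic energy, in the gas phase, at ωB97M-V/def2-TZVP//B3LYP-D3(BJ)/def2-SVP. The starting figure for this step is a 10.3 kcal/mol barrier above the separated molecules, in electronic energy at ωB97M-V/def2-TZVP//B3LYP-D3(BJ)/def2-SVP in the gas phase. The blind forecast of 15.5 kcal/mol for the barrier in electronic energy above the separated molecules at ωB97M-V/def2-TZVP//B3LYP-D3(BJ)/def2-SVP in the gas phase turned out 5.2 kcal/mol too high.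

A chemist planning a reaction will want to know what that figure leaves out, so the kinds of energy come one at a time. The first refinement brings an 11.8 kcal/mol barrier above the separated molecules, in electronic energy with zero-point energy at ωB97M-V/def2-TZVP//B3LYP-D3(BJ)/def2-SVP in the gas phase. Next comes an 11.1 kcal/mol barrier above the separated molecules, in enthalpy at ωB97M-V/def2-TZVP//B3LYP-D3(BJ)/def2-SVP in the gas phase. Then the calculation arrives at a 23.8 kcal/mol barrier above the separated molecules, in free energy (harmonic, 1 atm) at ωB97M-V/def2-TZVP//B3LYP-D3(BJ)/def2-SVP in the gas phase. A different handling of the low modes gives a 24.5 kcal/mol barrier above the separated molecules, in free energy (low modes after Grimme, 1 atm) at ωB97M-V/def2-TZVP//B3LYP-D3(BJ)/def2-SVP in the gas phase.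

The standard state says at what concentration or pressure each molecule is counted, and for dissolved molecules that means a fixed concentration instead of a fixed gas pressure. On that footing the climb stands at a 21.9 kcal/mol barrier above the separated molecules, in free energy (harmonic, 1 M) at ωB97M-V/def2-TZVP//B3LYP-D3(BJ)/def2-SVP in the gas phase. With the low-mode handling as well, it comes to a 22.6 kcal/mol barrier above the separated molecules, in free energy (low modes after Grimme, 1 M) at ωB97M-V/def2-TZVP//B3LYP-D3(BJ)/def2-SVP in the gas phase.

The zero can move too. On a second count, the calculation has a 14.8 kcal/mol barrier above the complex of the two partners, in electronic energy at ωB97M-V/def2-TZVP//B3LYP-D3(BJ)/def2-SVP in the gas phase. The complex also carries a 17.2 kcal/mol barrier above the complex of the two partners, in free energy (harmonic, 1 M) at ωB97M-V/def2-TZVP//B3LYP-D3(BJ)/def2-SVP in the gas phase. The gap between the two zeros comes next. Counted from the complex of the two partners the barrier in electronic energy at B3LYP-D3(BJ)/def2-SVP in the gas phase is 6.9 kcal/mol higher than counted from the separated molecules. The depth of the complex is no sharp number here: in a double-zeta basis close partners borrow each other's basis functions, and that lowers both the complex and the transition state by a few kcal/mol against the separated molecules.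

What remains is where the step ends up. The path has a reaction energy of -33.8 kcal/mol between the minima at the two ends of the path, in electronic energy at ωB97M-V/def2-TZVP//B3LYP-D3(BJ)/def2-SVP in the gas phase. The geometry method has a reaction energy of -28.1 kcal/mol between the minima at the two ends of the path, in electronic energy at B3LYP-D3(BJ)/def2-SVP in the gas phase. The step has a reaction energy of -38.3 kcal/mol between the separate, relaxed molecules of the two sides, in electronic energy at ωB97M-V/def2-TZVP//B3LYP-D3(BJ)/def2-SVP in the gas phase. The blind forecast of -32.0 kcal/mol for the reaction energy in electronic energy between the separate, relaxed molecules of the two sides at ωB97M-V/def2-TZVP//B3LYP-D3(BJ)/def2-SVP in the gas phase turned out 6.3 kcal/mol too high.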